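In `C[BH-:5](C)[N+:9](c1ccco1)=[C:4](C)C>>C[B:5](C)[N:9](c1ccco1)[CH:4](C)C`, H5-C4 forms and B5-H5 breaks. The step drawn here, read from left to right, is a hydride shift from boron to carbon in the Lewis adduct of a borane and an imine. The step starts from the Lewis adduct of the borane and the imine, and the B-N bond stays; the saddle point and the path are computed here for that adduct alone, in the gas phase. The reactant is a single molecule with two formal charges, a negative one on B5 and a positive one on N9. B5 carries two methyl groups and H5, and it is bonded to N9. N9 bears a furan ring, attached through the ring carbon next to the ring oxygen, and it is double-bonded to C4. C4 carries two methyl groups and has no hydrogen. H5 passes from B5 to C4, and C4-N9 drops to a single bond. The product has no formal charge on any atom. In it, B5 has three bonds, to two methyl carbons and to N9. N9 has three single bonds. With its two methyl groups and H5, C4 makes up an isopropyl group on N9. The geometries are those optimised in the gas phase, and a solvent model enters by single-point energies on them; barriers are told in electronic energy, at B3LYP-D3(BJ)/def2-SVP; the zero of every barrier is the reactant at its lowest located minimum. This step's barrier is 20.0 kcal/mol in the gas phase and 21.6 kcal/mol in a conductor-like polarizable continuum model of toluene, a shift of +1.6 kcal/mol with the change of medium. Across the 108 steps counted in this class, the median of the shifts is +1.4 kcal/mol, and +1.0 kcal/mol to +1.8 kcal/mol is the span of eight in ten; this step, itself counted, lies within that span. Should a further step of the class come up, its barrier in the gas phase plus 1.4 kcal/mol stands for the one in the conductor-like model of toluene; the margin that goes with the estimate is 0.4 kcal/mol, the span's greatest distance from the median; the margin tells how well the one medium's barrier can stand in for the other's, nothing on the continuum model's accuracy. This step's barrier by the rule is 20.0 kcal/mol plus 1.4 kcal/mol, which is 21.4 kcal/mol; in the conductor-like model of toluene the calculation finds 21.6 kcal/mol; the two lie 0.2 kcal/mol apart, inside the margin; with nothing added the gap would be 1.6 kcal/mol.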